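Question: for the ring closure `CC(=O)[C:4]#[N+:2][O-:6].CCO[C:8]#[CH:5]>>CCO[c:8]1[o:6][n:2][c:4](C(C)=O)[cH:5]1`, what does "the barrier" amount to, and how does the number depend on how it is quoted?

Start with the drawn structures. In `CC(=O)[C:4]#[N+:2][O-:6]` an acetyl group sits on C4, which is joined to N2, and N2 carries O6 with its formal negative charge. In `[CH:5]#[C:8]OCC` an ethoxy group sits on C8, and C5 bears only a hydrogen. C4-C5 forms and O6-C8 forms, and the reacting atoms make a ring of five atoms at the transition state. The product is `CCOc1cc(C(C)=O)no1`.

The forecaster reasoned that the acetyl group would pull electron density from the dipole and that the ethoxy group would push density into the alkyne. It reasoned that the two groups should cooperate to bring the barrier down. The forecaster thought that bending the linear dipole and distorting the alkyne would keep the climb from being very small. For the reaction energy, the forecaster argued that two pi bonds would be traded for two sigma bonds, that the dipolar arrangement would be relieved, and that the new ring would add stabilisation of its own.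

A convention is needed now: what follows is electronic energy at ωB97M-V/def2-TZVP on geometries from B3LYP-D3(BJ)/def2-SVP in the gas phase wherever nothing else is named, with each barrier counted from the separated molecules. The calculation gives an 8.2 kcal/mol barrier in electronic energy above the separated molecules at ωB97M-V/def2-TZVP//B3LYP-D3(BJ)/def2-SVP in the gas phase. On this height, the blind forecast of 12.0 kcal/mol for the barrier in electronic energy above the separated molecules at ωB97M-V/def2-TZVP//B3LYP-D3(BJ)/def2-SVP in the gas phase was 3.8 kcal/mol too high. The other side of the step lies at a reaction energy in electronic energy between the separate, relaxed molecules of the two sides at ωB97M-V/def2-TZVP//B3LYP-D3(BJ)/def2-SVP in the gas phase that comes to -98.2 kcal/mol. The blind forecast of -62.0 kcal/mol for the reaction energy in electronic energy between the separate, relaxed molecules of the two sides at ωB97M-V/def2-TZVP//B3LYP-D3(BJ)/def2-SVP in the gas phase was 36.2 kcal/mol too high.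

Next, the kind of energy. With vibrations included, going from electronic energy to electronic energy with zero-point energy at B3LYP-D3(BJ)/def2-SVP in the gas phase moves the barrier, counted from the separated molecules, by 0.5 kcal/mol, which counts as about the same. As to the enthalpy, going from electronic energy to enthalpy at B3LYP-D3(BJ)/def2-SVP in the gas phase moves the barrier, counted from the separated molecules, by 0.2 kcal/mol, which counts as about the same. The free energy is a different matter: the same saddle point has a 20.9 kcal/mol barrier in free energy (harmonic, 1 atm) above the separated molecules at ωB97M-V/def2-TZVP//B3LYP-D3(BJ)/def2-SVP in the gas phase. In the treatment of low modes after Grimme, each vibration's entropy lies between that of a harmonic oscillator and that of a free rotor, the softer vibrations lying closer to the rotor, while zero-point energy and enthalpy stay harmonic. With it one finds a 21.6 kcal/mol barrier in free energy (low modes after Grimme, 1 atm) above the separated molecules at ωB97M-V/def2-TZVP//B3LYP-D3(BJ)/def2-SVP in the gas phase. Changing the standard state leaves a 19.7 kcal/mol barrier in free energy (low modes after Grimme, 1 M) above the separated molecules at ωB97M-V/def2-TZVP//B3LYP-D3(BJ)/def2-SVP in the gas phase.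

Then the level of theory: on the geometries optimised at B3LYP-D3(BJ)/def2-SVP, the saddle point's and those of the minima on both sides, the barrier in electronic energy above the separated molecules in the gas phase comes to 0.6 kcal/mol at B3LYP-D3(BJ)/def2-SVP, -1.5 kcal/mol at B3LYP-D3(BJ)/6-31G(d), 3.4 kcal/mol at B3LYP-D3(BJ)/def2-TZVP, 5.4 kcal/mol at M06-2X/6-31G(d) and 8.2 kcal/mol at ωB97M-V/def2-TZVP.

Finally the medium. For toluene, going from the gas phase to the SMD (solvation model based on density) continuum model of toluene at B3LYP-D3(BJ)/def2-SVP, in electronic energy, raises the barrier, counted from the separated molecules, by 2.0 kcal/mol. For acetonitrile, going from the gas phase to the SMD (solvation model based on density) continuum model of acetonitrile at B3LYP-D3(BJ)/def2-SVP, in electronic energy, raises the barrier, counted from the separated molecules, by 3.3 kcal/mol.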